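What do the drawings alone say? The reactant `[CH3:4][C@H]1C[N:2](C)[C:7]1=O` is a four-membered ring that holds the nitrogen N2, the carbonyl carbon C7, a methylene group and a stereocentre. N2 carries a methyl group and is bonded directly to C7. The stereocentre sits next to C7 and carries the methyl carbon C4, one of whose hydrogens is H4. The product `C[NH:2]C[C@@H]1[CH2:4][C:7]1=O` is a three-membered ring that contains C7 and C4, with a methylaminomethyl side chain on the stereocentre. Written with labels, the step is `C[N:2]1C[C@H]([CH3:4])[C:7]1=O>>C[NH:2]C[C@H]1[C:7](=O)[CH2:4]1`. Four bonds have to change. C4-C7 forms and N2-H4 forms. C4-H4 breaks and N2-C7 breaks. The reacting atoms N2, H4, C4 and C7 make up a ring of four atoms at the transition state.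

What would one expect before any number is seen? The forecaster reasoned that the amide linkage would be given up while a three-membered ring with a carbonyl carbon is built, so the product should lie well above the reactant. From that it expected a late transition state. The forecaster thought that N2 would become a good acceptor for hydrogen only once its bond to C7 weakens. It therefore expected H4 to leave C4 before N2 holds it firmly, and it expected a path in two stages through one saddle point. The forecaster judged that taking hydrogen from an unactivated methyl carbon would be the hardest part, and it expected a very high barrier.

Two conventions have to be known before anything can be checked. On energies, barriers are counted from the minimum at the reactant end of the path; unless something else is named they are given in electronic energy, in the gas phase, at B3LYP-D3(BJ)/def2-SVP. On the bonds, bond orders are Wiberg bond orders in the IAO basis and charges are IAO charges.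

The point to inspect is the one where H4 stands between its two partners, and the question there is what the two bonds at C7 are doing. The calculation gives this answer for the molecule: 24% into the stretch of the path in which the bonds change, the electronic energy at B3LYP-D3(BJ)/def2-SVP in the gas phase stands at 90.9 kcal/mol above the minimum at the reactant end of the path; C4-C7 is 2.22 Å long (bond order 0.11), N2-H4 is 1.17 Å long (0.54), C4-H4 is 1.77 Å long (0.31), N2-C7 is 1.62 Å long (0.73).

Where does the saddle point stand relative to that point? According to the calculation, the transition state comes at 28% of the stretch of the path in which the bonds change. On the position of the saddle point: the blind forecast that the transition state would be late does not hold: judged by how far the bond changes have come, the transition state is central.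

How high is it? The calculation gives a barrier of 91.8 kcal/mol in electronic energy above the minimum at the reactant end of the path at B3LYP-D3(BJ)/def2-SVP in the gas phase. A second functional on the same geometry gives a barrier of 88.9 kcal/mol in electronic energy above the minimum at the reactant end of the path at ωB97M-V/def2-TZVP//B3LYP-D3(BJ)/def2-SVP in the gas phase. On the height: the blind forecast of 62.0 kcal/mol for the barrier in electronic energy above the minimum at the reactant end of the path at B3LYP-D3(BJ)/def2-SVP in the gas phase came out 29.8 kcal/mol too low.

Next the sequence has to be settled, and for that one needs to know where each bond passes its midpoint. For the hydrogen transfer, C4-H4 is half changed at 21% of the stretch of the path in which the bonds change, and N2-H4 is half changed at 22% of that stretch. On the sequence of these two: the blind forecast that C4-H4 would change before N2-H4 along the path does not hold: along the path C4-H4 and N2-H4 change together. What of the bonds at the carbonyl carbon? For the ring closure, C4-C7 is half changed at 48% of the stretch of the path in which the bonds change. In the calculation, along the path C4-C7 lags behind N2-H4, and along the path N2-C7 lags behind C4-H4. On the shape of the path: the blind forecast that the path would run in two stages does not hold: the path runs in one stage.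

What remains to be looked at is the far end of the stretch, where the three-membered ring and the departing nitrogen can both be inspected. There the calculation finds that 99% into the stretch of the path in which the bonds change, the electronic energy at B3LYP-D3(BJ)/def2-SVP in the gas phase stands at 56.8 kcal/mol above the minimum at the reactant end of the path; C4-C7 is 1.50 Å long (bond order 0.95), N2-H4 is 1.02 Å long (0.91), C4-H4 is 2.62 Å long (0.00), N2-C7 is 2.12 Å long (0.20).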